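`FC(F)(F)[C:9]([CH:5]=[CH2:6])=[O:3].C[C:1]1=[CH:7]C1`

Start with the ring of reacting atoms at the saddle point: six atoms, O3, C9, C5, C6, C1 and C7, and you can find every one of them in the reaction as drawn, `FC(F)(F)[C:9]([CH:5]=[CH2:6])=[O:3].C[C:1]1=[CH:7]C1>>C[C@:1]12C[C@H:7]1[O:3][C:9](C(F)(F)F)=[CH:5][CH2:6]2`.

As drawn, from left to right, this step is a hetero-Diels-Alder reaction of a heterodiene with an alkene.

What is the heterodiene? It is `FC(F)(F)[C:9]([CH:5]=[CH2:6])=[O:3]`, a vinyl ketone. Its reacting chain runs O3, C9, C5, C6: from the carbonyl oxygen through the carbonyl carbon and on to the two carbons of the vinyl group. And the alkene? It is `C[C:1]1=[CH:7]C1`, a cyclopropene, with its double bond C1-C7 inside a three-membered ring.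

What sits on these atoms? C9 carries the trifluoromethyl group, bonded right at the carbonyl carbon. C5 carries one hydrogen. C6 is a plain methylene end, with two hydrogens and no other group. On the alkene the two carbons differ: C1 carries a methyl group, and C7 carries one hydrogen. Both are also bonded to the ring's methylene carbon, the third corner of the three-membered ring.

Which bonds change? Two bonds form. C6-C1 forms between the methylene end of the heterodiene and the methyl-bearing carbon of the alkene. O3-C7 forms between the carbonyl oxygen and the hydrogen-bearing carbon of the alkene. No bond breaks as drawn. C9-O3 drops to a single bond. C6-C5 drops to a single bond, and C1-C7 drops to a single bond as well. C5-C9 rises to a double bond, the one double bond of the product.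

Now read that product, `C[C@:1]12C[C@H:7]1[O:3][C:9](C(F)(F)F)=[CH:5][CH2:6]2`. C1 is bonded to four carbons: the methyl carbon, the ring methylene carbon, C7 and C6. C7 is bonded to O3, to its hydrogen, to C1 and to the ring methylene carbon. C9 keeps the trifluoromethyl group and is bonded to O3. C6 is a methylene group linking C5 to C1. The three-membered ring is still there, and it shares C1-C7 with the new oxygen-containing ring.

Energies are electronic, at B3LYP-D3(BJ)/def2-SVP in the gas phase, counted from the complex of the two partners; how far a bond has come means the share made of its change in Wiberg bond order between the path's two ends. 10.1 kcal/mol is the barrier, -51.5 kcal/mol the reaction energy. The saddle point has C6-C1 at 2.19 Å (bond order 0.33) and O3-C7 at 2.28 Å (bond order 0.21). On the mean the two forming bonds have come 27% of their way at the saddle point; the 153 steps of its class computed alike show a median of 36%, eight of ten between 28% and 42%: this step lies at the lower edge of that span, within a point of its end. Of these steps the half with a reaction energy of -28.7 kcal/mol or under has its saddle points at a median of 32%, the other half at 39%: in this class the bonds have come less far at the saddle points of the more downhill steps; this step is of the more downhill half. Three classes computed alike, in the order of their median reaction energies, each with that median and with the median of how far the bonds have come at its saddle points: 376 steps of the kind a retro-Diels-Alder loss of dinitrogen from the bicyclic adduct of an azine and an alkene: -35.3 kcal/mol, 39%; this step's own class, 153 steps: -28.7 kcal/mol, 36%; 181 steps of the kind a 1,3-silyl shift of an allylsilane: +4.2 kcal/mol, 51%. Of every 100 steps of this step's class 67 have the bond in C6-C1's place further along at the saddle point, 0 the one in O3-C7's place, and in 33 the two are level or no call can be made; for this step no call can be made. In this step's class the bonds have come within 8 points of the class's median in eight of ten or more of the steps: so much to allow for on a next step of the class; less far the more downhill that next step is.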